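One bond has to be made and one has to be broken in `C[C:8](=O)[O:1]/[C:5](C)=[C:2](/Br)[C:4](C(F)(F)F)=[O:9]>>C[C:8](=O)[O:9]/[C:4](C(F)(F)F)=[C:2](/Br)[C:5](C)=[O:1]`. O9-C8 forms. O1-C8 breaks. The step drawn here, read from left to right, is a 1,5-shift of an acyl group between the two oxygens of an enol ester of a 1,3-dicarbonyl compound. The reactant is an open-chain molecule with no ring. Its acetyl group consists of the carbonyl carbon C8, a carbonyl oxygen and a methyl group, and C8 is attached to O1. O1 is the enol ester oxygen, bound on its other side to the alkene carbon C5, which also carries a methyl group. C5 is joined by a double bond to C2, and C2 bears a bromine atom. C2 is also bound to C4, the carbonyl carbon of a ketone. C4 carries a trifluoromethyl group and is double-bonded to O9, the atom that receives the acetyl group. C8 keeps its methyl group and its carbonyl oxygen in this step. The bromine atom stays on C2, the methyl group stays on C5, and the trifluoromethyl group stays on C4. The chain that runs from O1 through C5, C2 and C4 to O9 carries the remaining changes. C5-O1 rises to a double bond and C2-C5 drops to a single bond. C4-C2 rises to a double bond and O9-C4 drops to a single bond. The new bond of the product joins O9 to C8, which makes O9 the enol ester oxygen on C4. C5, with its methyl group, is now a ketone carbon, and O1 is its carbonyl oxygen. On geometries from B3LYP-D3(BJ)/def2-SVP throughout: electronic energies in the gas phase, with barriers from the reactant at its lowest located minimum. 13.4 kcal/mol at B3LYP-D3(BJ)/def2-SVP, 14.9 kcal/mol at ωB97M-V/def2-TZVP: this step's barrier moves by +1.5 kcal/mol between the two. Eight of ten of the 160 steps of its class computed alike show a move between +1.0 kcal/mol and +2.9 kcal/mol, with a median of +1.8 kcal/mol: this step lies inside that span. In eight of ten or more of these steps the class's median, added to the barrier at B3LYP-D3(BJ)/def2-SVP, gave the barrier at ωB97M-V/def2-TZVP to within 1.1 kcal/mol: on a next step of the class computed alike allow for that much. On this step itself 13.4 kcal/mol with the median added gives 15.2 kcal/mol, 0.3 kcal/mol from the 14.9 kcal/mol at ωB97M-V/def2-TZVP: within that allowance.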